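`C/[N:4]=[N+:5](\C)[N-:6]C1CC1.FC(F)[C:1]#[CH:9]`

Methyl groups sit on N4 and N5 of the chain of three nitrogens in `C/[N:4]=[N+:5](\C)[N-:6]C1CC1`, and a cyclopropyl group sits on N6. N4 is drawn double-bonded to N5, which carries the formal positive charge, while N6 is joined to N5 by a single bond and carries the formal negative charge. The partner `FC(F)[C:1]#[CH:9]` is a terminal alkyne: C1 bears a difluoromethyl group, C9 bears one hydrogen, and a triple bond joins the two carbons. The product side holds one molecule, `C[N:4]1[N:5](C)[N:6](C2CC2)[CH:9]=[C:1]1C(F)F`. The step drawn here, read from left to right, is a 1,3-dipolar cycloaddition of an azimine to an alkyne. The ring on the product side has five atoms, three nitrogens in a row and two carbons, and is neutral. The new bond N4-C1 links the methyl-bearing end of the nitrogen chain to the carbon with the difluoromethyl group. The new bond N6-C9 links the cyclopropyl-bearing end of the chain to the carbon with the hydrogen. No bond is lost outright: N4-N5 drops to a single bond, and C1-C9 drops to a double bond. The formal charges on N5 and N6 are gone on the product side. The geometries come from B3LYP-D3(BJ)/def2-SVP and stay the same at both levels; the energies are electronic, in the gas phase; each reaction energy is taken between the separate, relaxed molecules of the two sides. For this step the calculation gives a reaction energy of -56.2 kcal/mol at M06-2X/def2-TZVP and of -58.4 kcal/mol at ωB97M-V/def2-TZVP; that is a shift of -2.2 kcal/mol. Over 413 counted steps of this class, the same change of level shifts the reaction energy by -2.8 kcal/mol in the median, by -3.7 kcal/mol to -1.8 kcal/mol in eight of ten; this step, one of those counted, lies inside that span. For a further step of this class, take 2.8 kcal/mol off the value at M06-2X/def2-TZVP, and the result estimates its reaction energy at ωB97M-V/def2-TZVP, usually to within 1.0 kcal/mol (how far the span above reaches from its median); what the margin covers is the shift's spread among the counted steps, not the error of either level. On this step: -56.2 kcal/mol less 2.8 kcal/mol gives -59.0 kcal/mol; the value computed at ωB97M-V/def2-TZVP is -58.4 kcal/mol, a gap of 0.6 kcal/mol, inside the margin.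

How often such an estimate holds was counted on some computed cases of the class; for further cases it may hold less often.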